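`C[CH:9]([C:1](N)=O)[NH:2][NH:4]O`

The question: what is the barrier of the step below in two kinds of calculation, and what is to be allowed for on a next step of its class? C9 carries a methyl group, one hydrogen and the amide carbon C1, and N4 carries a hydroxyl group and H4, in `C[CH:9]([C:1](N)=O)[NH:2][NH:4]O>>C[CH-:9]/[NH+:2]=[N:4]/O.N[CH:1]=O`. The bonds that change in this step: a carbon-hydrogen bond forms, a carbon-carbon bond breaks, a hydrogen-nitrogen bond breaks and a nitrogen-nitrogen single bond becomes a double bond; the members of its class, steps that start from one molecule, drawn from a public data set and recomputed here, share this pattern. Membership goes by the changing bonds and by which of them share an atom, not by what else the molecule bears; the largest member has 10 non-hydrogen atoms. The reactant is a neutral open chain. C1 also bears the carbonyl oxygen and an amino group. N2 links C9 to N4 and bears one hydrogen. One molecule goes in and two come out. C9-C1 breaks, which takes the amide group away from C9. N4-H4 breaks, and H4 passes to C1, where C1-H4 forms. The small product is formamide, `N[CH:1]=O`, whose carbon C1 now bears the former H4 where C9 stood. The other product is `C[CH-:9]/[NH+:2]=[N:4]/O`, neutral overall with two formal charges: C9 bears the negative charge, with one hydrogen and its methyl group as its only substituents besides N2, and N2 bears the positive charge. A double bond now joins N2 to N4. Gas phase, electronic energies, barriers from the minimum at the reactant end of the path; the geometries come from B3LYP-D3(BJ)/def2-SVP. This step's barrier is 59.6 kcal/mol at B3LYP/def2-SVP and 59.2 kcal/mol at B3LYP-D3(BJ)/def2-SVP: it moves by -0.4 kcal/mol. Of its class 57 steps are computed alike: for them that move has a median of -0.4 kcal/mol, and eight of ten lie between -0.9 kcal/mol and +0.3 kcal/mol: this step lies inside that span. The class's median move is small, -0.4 kcal/mol, so it is the allowance that counts; for a next step of this class computed alike, add the class's median to its barrier at B3LYP/def2-SVP and allow 0.7 kcal/mol either way for the barrier at B3LYP-D3(BJ)/def2-SVP: the sum lay that near in eight of ten or more of the steps counted. On this step itself the barrier at B3LYP/def2-SVP lies 0.4 kcal/mol from the one at B3LYP-D3(BJ)/def2-SVP; the median added brings it to 59.2 kcal/mol, 0.0 kcal/mol away: within the allowance. The 57 steps counted include this step.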